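A: Start with the groups in `N#CC[C@@H:8]1[CH2:3][CH2:1][C:7]1=O`. C7 is the carbonyl carbon of a four-membered ring and bears the oxygen. C8 stands next to it and bears one hydrogen and a cyanomethyl group. C3 and C1 are plain methylene carbons, C3 bonded to C8 and C1 bonded to C7.

B: And the cyano group?

A: It stands one methylene away from C8, and its triple bond is drawn unchanged on both sides of the reaction. C8 is the one stereocentre drawn.

B: What comes out of the ring?

A: Two molecules: `N#CC[CH:8]=[CH2:3]` and `O=[C:7]=[CH2:1]`.

B: Which ring carbons end up in which molecule?

A: C8 and C3 end up in the alkene, which carries the cyanomethyl group on C8. C7 and C1 end up in the ketene, with the oxygen still on C7.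

B: Does any hydrogen change its carbon?

A: None does. C3 keeps its two hydrogens and becomes the terminal methylene of the alkene. C1 keeps its two and becomes the methylene end of the ketene.

B: Which ring bonds go?

A: C1-C3 and C8-C7 break. These two bonds share no atom, and each of the four ring carbons keeps one ring neighbour.

B: And the two ring bonds that remain?

A: C1-C7 rises to a double bond in the ketene, and C3-C8 rises to a double bond in the alkene.

B: What does it cost to take the ring apart this way?

A: Energies are electronic, at B3LYP-D3(BJ)/def2-SVP; the barrier is counted from the minimum at the reactant end of the path; each number in a solvent rests on single points at the gas-phase geometries and is set against the gas phase; 0.5 kcal/mol or less counts as about the same. The calculation finds a barrier of 52.8 kcal/mol in the gas phase for this cleavage of the ring.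

B: In the conductor-like model acetonitrile lowers the barrier by 1.5 kcal/mol and toluene lowers it by 0.8 kcal/mol.

A: In SMD acetonitrile lowers the barrier by 0.2 kcal/mol and toluene raises it by 0.9 kcal/mol: the first counts as about the same as in the gas phase.

B: The two continuum models part most for toluene: SMD gives a barrier 1.7 kcal/mol higher than the conductor-like model.

A: Charges are IAO charges. The labelled atoms are the four ring carbons of the drawn reactant, C1, C3, C7 and C8: at them C1-C3 and C8-C7 break, and C1-C7 and C3-C8 rise to double bonds.

B: Signs aside, the labelled atoms bear about as much charge at the transition state as at the reactant end of the path. In every 100 steps computed alike whose labelled atoms bear about as much charge, signs aside, at the transition state, acetonitrile in the conductor-like model lowers the barrier in 51, raises it in 16 and leaves it about the same in 33: this step belongs to the 51 with the lower barrier; in SMD acetonitrile leaves this step's barrier about the same.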